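`Fc1ccccc1[CH2:7][OH:1].C1CC1[N:8]=[CH2:3]>>Fc1ccccc1[CH:7]=[O:1].C1CC1[NH:8][CH3:3]`

`C1COC([CH2:7][OH:1])O1.C1CC1[N:8]=[CH2:3]>>C1COC([CH:7]=[O:1])O1.C1CC1[NH:8][CH3:3]`

The two reactions drawn here belong to one class: read from left to right, each is an uncatalysed transfer of two hydrogens from an alcohol to an imine.

The one change between the 2-fluorophenyl member and the 1,3-dioxolan-2-yl member is the group on C7, the carbon that gives up H7. In the 2-fluorophenyl member, that group is a benzene ring with a fluorine on the ring position next to the point of attachment. In the 1,3-dioxolan-2-yl member, it is a saturated five-membered ring, attached through the ring carbon that stands between the two ring oxygens. Both alcohols are primary, with O1 on C7 and H1 on O1. The imine partner is the same in both reactions: a methylene carbon, C3, double-bonded to N8, with a cyclopropyl ring on N8. Two bonds form, H7-C3 and H1-N8, and two break, H7-C7 and O1-H1. C7-O1 rises to a double bond, and C3-N8 drops to a single bond. Each alcohol ends up as an aldehyde that still carries its group on C7. The imine ends up as one secondary amine, with H1, the cyclopropyl ring and a methyl group on N8.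

The level B3LYP-D3(BJ)/def2-SVP and the gas phase apply to every barrier here; no lower barrier is named where the two lie within 1.0 kcal/mol; both kinds of energy are computed on one set of geometries, optimised at B3LYP-D3(BJ)/def2-SVP, with the harmonic frequencies from there; a barrier means, for both members, the height above the separated molecules; zero-point-corrected means that the zero-point energy of the harmonic vibrations is added to the electronic energy.

In electronic energy the calculation gives 17.0 kcal/mol for the 2-fluorophenyl member and 18.8 kcal/mol for the 1,3-dioxolan-2-yl member: the two lie 1.8 kcal/mol apart, and the 2-fluorophenyl member has the lower barrier.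

The 2-fluorophenyl member's barrier stands at 14.6 kcal/mol and the 1,3-dioxolan-2-yl member's at 16.9 kcal/mol in the zero-point-corrected energy; the 2-fluorophenyl member's is the lower by 2.3 kcal/mol.

The barriers move by -2.4 kcal/mol for the 2-fluorophenyl member and by -1.9 kcal/mol for the 1,3-dioxolan-2-yl member between electronic energy and the zero-point-corrected energy; the gap, the 1,3-dioxolan-2-yl member's barrier less the 2-fluorophenyl member's, goes from +1.8 kcal/mol to +2.3 kcal/mol: a move of 0.5 kcal/mol.

Taking the counted pairs of the class together, 192 pairs of 189 reactions, 1.6 kcal/mol is the median size of a barrier's move and 0.2 kcal/mol that of a gap's; eight of ten gaps move by 0.6 kcal/mol or less; of the 103 pairs whose gap is called in electronic energy, the order in the zero-point-corrected energy is the same in 94, the reverse in none and too close to call in 9; this pair is among those counted.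

For a further pair of this class, take the gap in electronic energy as the estimate of the gap in the zero-point-corrected energy, usually to within 0.6 kcal/mol; the barriers themselves move at least twice as far: 1.6 kcal/mol in the median against 0.2 kcal/mol; how true the harmonic treatment is lies outside these numbers.

For this pair the gap's move is 0.5 kcal/mol: within the 0.6 kcal/mol that covers eight cases of ten; the pair's order holds: the 2-fluorophenyl member has the lower barrier in electronic energy and in the zero-point-corrected energy.

How often such an estimate holds was counted on some computed cases of the class; for further cases it may hold less often.

With the geometries unchanged, a better level, ωB97M-V/def2-TZVP, gives electronic barriers of 27.6 kcal/mol for the 2-fluorophenyl member and 29.7 kcal/mol for the 1,3-dioxolan-2-yl member.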